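Two bonds have to be made and one broken in the reaction `C[C:7]#[CH:9].COc1ccc([S:6][OH:1])cc1>>COc1ccc([S@@:6]([C:7](C)=[CH2:9])=[O:1])cc1`: C9-H1 and C7-S6 form, and O1-H1 breaks. As drawn, from left to right, this step is a syn addition of a sulfenic acid to an alkyne over five centres, giving the vinyl sulfoxide. The alkyne is propyne, `[CH:9]#[C:7]C`, with a triple bond between C9 and C7: C9 is the terminal carbon and carries one hydrogen, and C7 carries a methyl group. The sulfenic acid, `COc1ccc([S:6][OH:1])cc1`, has S6 bonded to a six-membered benzene ring, with a methoxy group on the ring carbon para to S6; S6 also carries O1, and O1 carries H1. H1 passes from O1 to C9, and S6 attaches to C7, the carbon bearing the methyl group. In the product, `[CH2:9]=[C:7](C)[S@@:6](=[O:1])c1ccc(OC)cc1`, C9-C7 is a double bond, C7 bears S6, and C9 is a methylene end whose two hydrogens include H1. S6 and O1, singly bonded in the acid, are doubly bonded in the sulfoxide, and S6 is drawn with a defined configuration. On geometries from B3LYP-D3(BJ)/def2-SVP throughout: electronic energies in the gas phase, with barriers from the separated molecules. This step's barrier is 6.6 kcal/mol at B3LYP-D3(BJ)/def2-SVP and 12.7 kcal/mol at ωB97M-V/def2-TZVP: it moves by +6.1 kcal/mol. Eight of ten of the 338 steps of its class computed alike show a move between +5.4 kcal/mol and +6.8 kcal/mol, with a median of +6.1 kcal/mol: this step lies inside that span. The barrier at ωB97M-V/def2-TZVP of a next step computed alike is estimated by its barrier at B3LYP-D3(BJ)/def2-SVP with the class's median added, give or take 0.7 kcal/mol: the sum lay that near in eight of ten or more of the steps counted. Before anything is added, this step's two barriers stand 6.1 kcal/mol apart; the sum comes to 12.7 kcal/mol with the median, 0.0 kcal/mol away: within the allowance. This step is itself among the 338 steps counted.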